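In `CCC[C:1]1=[CH:3][C@H:5](C)[N:9]=[N:8][CH2:7]1>>CCC[C:1](/[CH:3]=[CH:5]/C)=[CH2:7].[N:9]#[N:8]`, a methyl group and one hydrogen sit on the ring carbon C5, a stereocentre as drawn, while C7, the second carbon bonded to nitrogen, is a methylene, and a propyl group stands on C1, next to C7. The step drawn here, read from left to right, is a retro-Diels-Alder loss of dinitrogen from a 3,6-dihydropyridazine to a diene. The reactant `CCC[C:1]1=[CH:3][C@H:5](C)[N:9]=[N:8][CH2:7]1` is a six-membered ring of four carbons and two nitrogens, in which N8 and N9 are joined by a double bond and bonded outward to C7 and C5. Its one carbon-carbon double bond lies between C1 and C3. The product side holds two molecules: the open-chain diene `[CH2:7]=[C:1](/[CH:3]=[CH:5]/C)CCC` and dinitrogen `[N:9]#[N:8]`. C5-N9 breaks and C7-N8 breaks, which opens the ring at both carbon-nitrogen links and detaches the nitrogen pair as a separate molecule. No pair of atoms unbonded in the reactant is bonded on the product side; the new bonding lies between atoms already joined. C5-C3 rises to a double bond and C1-C7 rises to a double bond, while C3-C1 drops to a single bond. N8-N9 rises to a triple bond. C7 ends up as a terminal methylene of the diene, and the double bond between C3 and C5 is drawn trans, with the stereocentre of the reactant gone. Geometries, harmonic frequencies and energies are all computed at B3LYP-D3(BJ)/def2-SVP in the gas phase; a reaction energy here is the product side's energy less the reactant side's, taken between the separate, relaxed molecules of the two sides; the class is one in which one molecule becomes two; free energies are for ideal gases at 298.15 K, each species at 1 atm. In electronic energy the reaction energy is -30.9 kcal/mol, in free energy -45.6 kcal/mol: this step's correction comes to -14.7 kcal/mol. By itself the entropy term is -12.5 kcal/mol: each of the two products has translation and rotation of its own, where the one reactant had a single share; zero-point energy and thermal enthalpy make up the other -2.2 kcal/mol of the correction. Class aside, over 8,144 computed steps in which one molecule becomes two, none larger than 24 non-hydrogen atoms, the median correction is -15.1 kcal/mol, four in five from -17.1 kcal/mol to -13.3 kcal/mol; for a similar step of a class not counted here: take 15.1 kcal/mol off its electronic reaction energy; margin 2.0 kcal/mol. That margin comes from the steps counted, most of which lose a small molecule, and does not hold for every class: many steps that split a molecule take off about 18 kcal/mol. For the 345 steps counted in this class alone the correction has a median of -14.8 kcal/mol and spans -15.4 kcal/mol to -14.1 kcal/mol in four cases of five; this step lies inside that range. With the class known, take 14.8 kcal/mol off a further step's electronic reaction energy to get the one in free energy, with a margin of 0.7 kcal/mol, as far as that range reaches from the median; a margin here is on the correction alone, not on the reaction energy's own accuracy. On this step, by the count of molecules alone, -30.9 kcal/mol less 15.1 kcal/mol gives -46.0 kcal/mol, 0.4 kcal/mol from the computed -45.6 kcal/mol: inside the count's margin of 2.0 kcal/mol. Worked with the class's median, -30.9 kcal/mol less 14.8 kcal/mol comes to -45.7 kcal/mol, 0.1 kcal/mol from the computed -45.6 kcal/mol, inside the class's margin of 0.7 kcal/mol; of the two the class's rule lands nearer.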